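`COC[CH2:1][OH:4].C1CC1[N:2]=[CH2:3]`

C1 bears the hydroxyl oxygen O4 with its hydrogen H4, and it bears H1 as well; the carbon next to C1 carries a methoxy group. N2 bears a cyclopropyl ring and is double-bonded to C3, a methylene end with no further substituent. The reaction as drawn is `COC[CH2:1][OH:4].C1CC1[N:2]=[CH2:3]>>COC[CH:1]=[O:4].C1CC1[NH:2][CH3:3]`. The step drawn here, read from left to right, is an uncatalysed transfer of two hydrogens from an alcohol to an imine.

Two bonds form, H1-C3 and H4-N2, and two break, H1-C1 and O4-H4. C1-O4 rises to a double bond and C3-N2 drops to a single bond.

What might one expect from that alone, and on what grounds? The forecaster reasoned that none of these groups would give strong activation. The barrier should then be that of an unassisted double hydrogen transfer. The forecaster argued that O4-H4 should be polar and easily stretched toward N2. It expected the break of H1-C1 to be the costly part, with hydridic character building up. O4-H4 should therefore change before H1-C3. The forecaster expected a central transition state, since the overall exchange should be neither strongly exothermic nor strongly endothermic. It expected the motions to overlap at a single transition state with no intermediate, so the path would run in one stage.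

Now the path, and first its terms. What follows is electronic energy at B3LYP-D3(BJ)/def2-SVP in the gas phase, with each barrier counted from the complex of the two partners, wherever nothing else is named. By bond order is meant the Wiberg bond order in the IAO basis.

How far does H4 stand from N2, and H1 from C3, at the first point? 1% of the way along the stretch of the path in which the bonds change, the electronic energy at B3LYP-D3(BJ)/def2-SVP in the gas phase lies 13.3 kcal/mol above the complex of the two partners; H1-C3 measures 1.98 Å (bond order 0.04), H4-N2 measures 1.63 Å (0.16), H1-C1 measures 1.11 Å (0.89), O4-H4 measures 0.99 Å (0.72).

Where does the transition state lie? The transition state comes at 47% of the stretch of the path in which the bonds change.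

And what do the bonds around H1 and H4 look like there? 47% of the way along the stretch of the path in which the bonds change, the electronic energy at B3LYP-D3(BJ)/def2-SVP in the gas phase lies 31.5 kcal/mol above the complex of the two partners; H1-C3 measures 1.53 Å (bond order 0.32), H4-N2 measures 1.14 Å (0.61), H1-C1 measures 1.26 Å (0.60), O4-H4 measures 1.38 Å (0.28). The blind forecast that the transition state would be central holds: judged by how far the bond changes have come at the transition state, 49% on average (under 40% early, over 60% late), the transition state is central; the per cent of the stretch says where it lies on the way, which is another measure.

Does O4-H4 stand further along than H1-C3 at that point? At the transition state, H1-C3 is less advanced than O4-H4.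

And where does each of those two bonds reach the midpoint of its change? O4-H4 has made half of its change by 41% of the stretch of the path in which the bonds change, and H1-C3 has made half of its change by 55% of that stretch. That leaves the sequence. The blind forecast that O4-H4 would change before H1-C3 along the path has the numbers leaning in its favour: they put O4-H4 ahead, though not by enough on every measure for a firm call.

How high is the climb to that transition state? The calculation gives a 37.7 kcal/mol barrier above the complex of the two partners, in electronic energy at ωB97M-V/def2-TZVP//B3LYP-D3(BJ)/def2-SVP in the gas phase. Beside it stands a 31.5 kcal/mol barrier above the complex of the two partners, in electronic energy at B3LYP-D3(BJ)/def2-SVP in the gas phase. The blind forecast of 33.0 kcal/mol for the barrier in electronic energy above the complex of the two partners at B3LYP-D3(BJ)/def2-SVP in the gas phase turned out 1.5 kcal/mol too high, which counts as a hit.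

Next, the shape of the path. The blind forecast that the path would run in one stage holds: along the path the bonds change in one stage.

What ties do H1 and H4 still keep to C1 and O4 at the last point? 94% of the way along the stretch of the path in which the bonds change, the electronic energy at B3LYP-D3(BJ)/def2-SVP in the gas phase lies 10.2 kcal/mol above the complex of the two partners; H1-C3 measures 1.12 Å (bond order 0.86), H4-N2 measures 1.02 Å (0.86), H1-C1 measures 1.87 Å (0.07), O4-H4 measures 1.82 Å (0.05). At 94% of that stretch the path is not yet at its end: the energy there lies 9.5 kcal/mol above the minimum at the product end of the path. The whole path comes to a 0.7 kcal/mol reaction energy between the minima at the two ends of the path, in electronic energy at B3LYP-D3(BJ)/def2-SVP in the gas phase.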